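Let us look at who sits where in the step on the board, `C[C@@H:7]1[CH:4]=[C:5](c2ccc(Br)cc2)[CH2:2][C:9]1=[O:1]>>C/[CH:7]=[CH:4]/[C:5](c1ccc(Br)cc1)=[CH2:2].[C-:9]#[O+:1]`. C9 is the carbonyl carbon of a five-membered ring, double-bonded to O1, and its two ring neighbours are C2 and C7. C7 carries the methyl group and one hydrogen, while C2 is a plain methylene with two hydrogens. The ring double bond is C4-C5, and neither of its atoms touches C9. C5 carries the aryl group, a phenyl ring with bromine at its para position, and C4 carries one hydrogen. Reading across the arrow, two bonds break, C7-C9 and C2-C9. C7-C4 rises to a double bond, C5-C2 rises to a double bond, C9-O1 rises to a triple bond, and C4-C5 drops to a single bond. C9 leaves with O1 as carbon monoxide.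

The step drawn here, read from left to right, is a cheletropic loss of carbon monoxide from a cyclic ketone to a diene.

What should a reader of these structures expect for the energy? The forecaster reasoned that losing two carbon-carbon sigma bonds would outweigh the stronger carbon-oxygen bond and the new diene conjugation. It concluded that the reaction should end uphill in electronic energy. The forecaster expected aryl delocalization to lower the product energy. The forecaster also expected conjugation developing at the transition state to ease the barrier somewhat.

Now we can put real energies on the board. Energies are given in electronic energy at ωB97M-V/def2-TZVP//B3LYP-D3(BJ)/def2-SVP in the gas phase, unless something else is named, and a barrier is counted from the reactant at its lowest located minimum.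

For the step we have drawn, the calculation finds a 54.8 kcal/mol barrier in electronic energy above the reactant at its lowest located minimum at ωB97M-V/def2-TZVP//B3LYP-D3(BJ)/def2-SVP in the gas phase. The blind forecast of 47.0 kcal/mol for the barrier in electronic energy above the reactant at its lowest located minimum at ωB97M-V/def2-TZVP//B3LYP-D3(BJ)/def2-SVP in the gas phase came out 7.8 kcal/mol too low.

Past the saddle point, the step ends at a 24.7 kcal/mol reaction energy in electronic energy between the separate, relaxed molecules of the two sides at ωB97M-V/def2-TZVP//B3LYP-D3(BJ)/def2-SVP in the gas phase. At the far end of the step, the blind forecast of 9.0 kcal/mol for the reaction energy in electronic energy between the separate, relaxed molecules of the two sides at ωB97M-V/def2-TZVP//B3LYP-D3(BJ)/def2-SVP in the gas phase came out 15.7 kcal/mol too low.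

Where does our count begin? The path itself has a minimum at its reactant end, and we may start there too, which gives a 54.8 kcal/mol barrier in electronic energy above the minimum at the reactant end of the path at ωB97M-V/def2-TZVP//B3LYP-D3(BJ)/def2-SVP in the gas phase.

Next we leave the structures alone and change only the level used for their energies. Keeping the structures of the saddle point and of the minima on both sides as B3LYP-D3(BJ)/def2-SVP gave them, the barrier in electronic energy above the reactant at its lowest located minimum in the gas phase is 52.9 kcal/mol at B3LYP-D3(BJ)/def2-SVP, 52.6 kcal/mol at M06-2X/def2-TZVP, 59.6 kcal/mol at PBE0-D3(BJ)/def2-SVP, 56.8 kcal/mol at ωB97X-D/def2-TZVP and 54.8 kcal/mol at ωB97M-V/def2-TZVP.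

We take these one at a time, beginning with the level that supplied the geometries. Set against B3LYP-D3(BJ)/def2-SVP, M06-2X/def2-TZVP//B3LYP-D3(BJ)/def2-SVP moves the barrier, counted from the reactant at its lowest located minimum, by 0.3 kcal/mol, which counts as about the same, both in electronic energy in the gas phase.

Two comparisons remain on our list. Set against B3LYP-D3(BJ)/def2-SVP, ωB97X-D/def2-TZVP//B3LYP-D3(BJ)/def2-SVP raises the barrier, counted from the reactant at its lowest located minimum, by 3.9 kcal/mol, both in electronic energy in the gas phase.

The last entry on the board is the one with the small basis. Set against B3LYP-D3(BJ)/def2-SVP, PBE0-D3(BJ)/def2-SVP//B3LYP-D3(BJ)/def2-SVP raises the barrier, counted from the reactant at its lowest located minimum, by 6.6 kcal/mol, both in electronic energy in the gas phase.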